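`C/[N:1]=[CH:4]/[C:7](C1OCCO1)=[C:2](/C)[CH3:5]`

H5-N1 has to be made and H5-C5 has to be broken to get from one side to the other of `C/[N:1]=[CH:4]/[C:7](C1OCCO1)=[C:2](/C)[CH3:5]>>C[NH:1]/[CH:4]=[C:7](/C1OCCO1)[C:2](C)=[CH2:5]`.

The step drawn here, read from left to right, is a [1,5] sigmatropic shift of hydrogen from a methyl group, cis to the imine carbon and facing the lone pair of nitrogen, to the nitrogen of a 1-azadiene, giving a dienamine.

On the left, H5 is bonded to C5, a methyl carbon on C2. C2 carries a second methyl group and is double-bonded to C7. C7 is joined to C4, and C4 is double-bonded to N1, which carries a methyl group and no hydrogen. The chain of C5, C2, C7, C4 and N1 links the carbon holding H5 on the left to the nitrogen holding it on the right. C7 also bears a ring. That ring has five members, two of them oxygen atoms. On the right, N1 holds the former H5 beside its methyl group, C5 is a methylene end, and C7 still bears the ring. The drawing also asks for changes along the chain: C5-C2 rises to a double bond, C7-C4 rises to a double bond, C2-C7 drops to a single bond and C4-N1 drops to a single bond.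

Now to the path itself. The level is B3LYP-D3(BJ)/def2-SVP in the gas phase and the energies are given in electronic energy, unless something else is named; a barrier is counted from the minimum at the reactant end of the path. Bond orders are Wiberg bond orders in the IAO basis. The path runs in one stage. How far does H5 stand from N1 and from C5 on the climb? The point at 7% of the stretch of the path in which the bonds change has an electronic energy at B3LYP-D3(BJ)/def2-SVP in the gas phase of 8.8 kcal/mol above the minimum at the reactant end of the path, with 1.91 Å for H5-N1 (bond order 0.06), 1.10 Å for H5-C5 (0.87).

The atom in transit is H5, with C5 and N1 as its two partners. Where does the transition state lie? 48% of the stretch of the path in which the bonds change lies before the transition state.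

How far have the bond changes come there? Judged by how far the bond changes have come at the transition state, 51% on average (under 40% early, over 60% late), the transition state is central; the per cent of the stretch says where it lies on the way, which is another measure.

Which lengths and bond orders do H5-N1 and H5-C5 have at that place? The point at 48% of the stretch of the path in which the bonds change has an electronic energy at B3LYP-D3(BJ)/def2-SVP in the gas phase of 22.8 kcal/mol above the minimum at the reactant end of the path, with 1.32 Å for H5-N1 (bond order 0.44), 1.39 Å for H5-C5 (0.45).

How high is the barrier? The climb comes out as a 22.8 kcal/mol barrier in electronic energy above the minimum at the reactant end of the path at B3LYP-D3(BJ)/def2-SVP in the gas phase. Beside it stands a 27.4 kcal/mol barrier in electronic energy above the minimum at the reactant end of the path at ωB97M-V/def2-TZVP//B3LYP-D3(BJ)/def2-SVP in the gas phase.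

How do H5-N1 and H5-C5 stand past the transition state? The point at 75% of the stretch of the path in which the bonds change has an electronic energy at B3LYP-D3(BJ)/def2-SVP in the gas phase of 12.0 kcal/mol above the minimum at the reactant end of the path, with 1.04 Å for H5-N1 (bond order 0.78), 1.76 Å for H5-C5 (0.10). From the point at 75% of that stretch the energy has 11.3 kcal/mol yet to fall to the minimum at the product end of the path. The calculation gives a reaction energy in electronic energy between the minima at the two ends of the path at B3LYP-D3(BJ)/def2-SVP in the gas phase that comes to 0.7 kcal/mol.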